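For the step `CC(=O)[N-:9][N+:7](C)=[CH2:1].N#CC[CH:3]=[CH2:4]>>CC(=O)[N:9]1[N:7](C)[CH2:1][C@@H:3](CC#N)[CH2:4]1`, which bonds are made and which are broken, and how does its barrier at two levels of calculation stand among the steps of its class? As drawn, from left to right, this step is a 1,3-dipolar cycloaddition of an azomethine imine to an alkene. C1-C3 and N9-C4 have to be made. Nothing breaks outright: C1-N7 drops to a single bond and C3-C4 drops to a single bond.

The azomethine imine `[CH2:1]=[N+:7](C)[N-:9]C(C)=O` has the chain of C1, N7 and N9 at its core. C1 is a methylene end, joined by a double bond to N7. N7 carries a methyl group and the formal positive charge, and a single bond links it to N9. N9 carries the formal negative charge and an acetyl group, whose carbonyl carbon is bonded directly to N9.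

The alkene `[CH2:4]=[CH:3]CC#N` is terminal. C4 is its methylene end, with two hydrogens. C3 is the alkene carbon with one hydrogen and a cyanomethyl group, in which a methylene carbon stands between C3 and the cyano group. The cyano group and the acetyl group take no part in the bond changes, all of which lie among C1, N7, N9, C3 and C4. The two ends of the chain, C1 and N9, take up the alkene: C1 pairs with C3, and N9 pairs with C4.

The product `CC(=O)[N:9]1[CH2:4][C@H:3](CC#N)[CH2:1][N:7]1C` holds a new five-membered ring of N9, N7, C1, C3 and C4, and both nitrogens are now free of formal charge. N7 keeps its methyl group and N9 its acetyl group, C1 and C4 are ring methylene carbons, and C3 bears the cyanomethyl group and one hydrogen and is a stereocentre.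

Both barriers are electronic energies in the gas phase, counted from the separated molecules, on geometries from B3LYP-D3(BJ)/def2-SVP. From B3LYP/def2-SVP to B3LYP-D3(BJ)/def2-SVP this step's barrier goes from 14.8 kcal/mol to 6.1 kcal/mol: by -8.7 kcal/mol. The 95 steps of its class computed alike show -9.6 kcal/mol in the median for that change, eight of ten between -10.3 kcal/mol and -8.2 kcal/mol: this step lies inside that span. Add the class's median to a barrier at B3LYP/def2-SVP: in eight of ten or more of these steps the sum lay within 1.4 kcal/mol of the barrier at B3LYP-D3(BJ)/def2-SVP; on a next step of the class allow for as much. Tried on this step: 5.2 kcal/mol expected, 6.1 kcal/mol found at B3LYP-D3(BJ)/def2-SVP: off by 0.9 kcal/mol, inside the allowance.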